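`c1ccc(cc1CNC1(c2c(cccc2)F)CCCC1)[CH2:3][C@H:1]1[CH2:7][CH2:6][C@@H:8]([CH2:5][CH2:4]1)[CH3:2]`

Every bond stays in place across this step, and start and end share one drawing: a cyclopentane carbon carries a fluorophenyl group and an amine nitrogen, that nitrogen leads through a methylene to a benzene ring, and C3 links the same benzene ring, meta to the first arm, to a six-membered carbocycle. The structure is as follows: `c1ccc(cc1CNC1(c2c(cccc2)F)CCCC1)[CH2:3][C@H:1]1[CH2:7][CH2:6][C@@H:8]([CH2:5][CH2:4]1)[CH3:2]`. The moving part is the ring C8-C5-C4-C1-C7-C6, in which C1 and C8 stand opposite each other and C2 is the methyl group on C8. The motion is a cyclohexane ring passing out of its chair. C2 on C8 is equatorial and C3 on C1 is equatorial in the starting chair. The ring sets out as a chair and finishes as a twist-boat. Both geometries and energies rest on a neural network potential named OrbMol v2.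

The forecaster began with the two groups across the ring and, finding no axial strain to release, concluded that any departure from the starting geometry had to pay the full cost of the ring itself. It took unsubstituted cyclohexane as the baseline, reasoning that the climb passed through a half-chair-like geometry in which several ring bonds became nearly eclipsed and one angle region opened up. The twist-boat was judged to lie above the chair through partial eclipsing and some flagpole-type crowding. The substituents were taken to change this only slightly, as they lay too far apart across the ring to interact directly. In the twist-boat the pair was thought able to take roughly pseudo-equatorial positions, though imperfectly, while at the transition state the path was thought able to place the flattening so as to limit extra gauche and eclipsing strain at C1 or C8. The aryl ring, the amine and the fluorophenyl cyclopentyl unit were treated as remote spectators, with the benzyl arm free to rotate away from contact. The forecaster therefore settled on a barrier slightly above the parent value and an endpoint lying about where the parent's lies.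

Barriers count from the starting minimum, in gas-phase electronic energy. The calculated path crosses an 11.9 kcal/mol barrier. One starting conformer stands behind the barrier. On the barrier the forecaster offered 10.9 kcal/mol, which is 1.0 kcal/mol too low. At the saddle point the ring's puckering amplitude comes to 0.59 Å; it is 0.57 Å in the chair and 0.79 Å in the twist-boat. The step ends 6.3 kcal/mol above its start. The guess of 6.5 kcal/mol for the end minus the start proved 0.2 kcal/mol too high. The potential imitates ωB97M-V with def2-TZVPD. From its end point the ring faces a barrier of 5.6 kcal/mol for the way back. The inverted chair lies beyond this step and was left out.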